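How high is the barrier to turning the amide bond in this molecule? Here is the drawing: `O=C(NO)c1cccc(S(=O)(=O)N[C@@H:5](c2ccccc2)[C:4](=[O:3])[NH:6][c:7]2cccc[cH:1]2)c1`. The moving part is C4-N6, which joins the carbonyl carbon to the nitrogen carrying H6 and the benzene ring at C7. The motion is a rotation about the carbon-nitrogen bond of an N-aryl amide. On the other side of the carbonyl, C5 carries a phenyl ring and the sulfonamide nitrogen, and the sulfonyl group leads to a second benzene ring bearing the hydroxamic acid. OrbMol v2, a neural network potential, gave the numbers. The side of O3 is held by C7 before the turn and by H6 after the turn.

Working from the drawing alone, the forecaster began with the start, where the ring on N6 lies on the carbonyl side in the usual trans arrangement, with the hydrogen on C1 in weak contact with O3 and H6 perhaps touching the sulfonamide. The forecaster then reasoned that the end pushes the ring beside the bulky C5, forcing it out of the amide plane and costing conjugation and that contact, while H6 gains nothing beside O3, and placed the end clearly uphill, somewhat beyond a simple anilide. For the barrier, the forecaster took the lost overlap between the nitrogen lone pair and the carbonyl as the main cost and started from a plain secondary amide. The aryl group, competing for that lone pair, seemed to weaken the amide resonance and lower the barrier, and conjugation of the nitrogen with the ring at the saddle seemed to help further, while the electron-withdrawing substituent on C5 and the lost contacts seemed to add a little back. On the axis, the forecaster reckoned that the bond would begin as an ordinary amide link and stretch at the saddle as its double-bond character vanished and N6 pyramidalised.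

Numbers mean electronic energy, gas phase, with barriers from the start, where nothing else is named. The calculation gives a climb of 17.4 kcal/mol in electronic energy to the saddle point. Only one starting conformer was followed. For the barrier the guess was 17.0 kcal/mol, 0.4 kcal/mol too low. The turn also costs a barrier of 16.5 kcal/mol in Grimme's free energy at 298 K.

The end lies 1.0 kcal/mol above the start in electronic energy. Counted in free energy, end minus start is 1.0 kcal/mol. The guess for end minus start, 4.5 kcal/mol, lay 3.5 kcal/mol too high.

Now the geometry along the path. C4-N6 moves from 1.35 Å through 1.43 Å at the saddle point to 1.36 Å. On the axis at the saddle point the forecaster said 1.44 Å, which is 0.01 Å too long. Before the turn C4-O3 is 1.22 Å, at the saddle point 1.20 Å, after the turn 1.22 Å. C4-C5 is 1.54 Å before the turn, 1.52 Å at the saddle point and 1.53 Å after the turn. The sum of the three bond angles at N6 goes from 360° before the turn to about 340° at the saddle point and to 358° after the turn. The dihedral angle O3-C4-N6-H6 reads 64° at the saddle point, against about -175° before the turn and about -5° after the turn. The torsion angle O3-C4-N6-C7 moves from about 0° through -66° at the saddle point to about -170°. At the saddle point C7 and H6 straddle the carbonyl plane and lean toward O3. Only one of the two ways over the top was computed. The tilt about N6-C7, counted from flat, goes from about 5° before the turn to about 25° at the saddle point and to about 75° after the turn. C5-C4 turns as well on the way. The group joined through N6-C7 turns as well. The potential copies ωB97M-V/def2-TZVPD.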